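Both paths begin from the same two molecules, the dipole `C[C:5]#[N+:2][S-:3]` and the carbonyl partner `C[CH:8]=[O:9]`. In the dipole a chain of three atoms runs from C5 through N2 to S3, with a methyl group on C5; C5 and N2 are drawn with a triple bond, and the formal plus on N2 is balanced by the formal minus on S3. In the partner, C8 bears a methyl group and a hydrogen and is drawn double to O9. Each reaction joins the two ends of the dipole, C5 and S3, to the two atoms of the partner's double bond. Two bonds form in each case, and C5-N2 is drawn double in both products while C8-O9 is drawn single. Each product as drawn holds a five-membered ring.

The paths part over which end meets which atom. On one, drawn as `C[C:5]#[N+:2][S-:3].C[CH:8]=[O:9]>>C[C:5]1=[N:2][S:3][O:9][C@H:8]1C`, C5-C8 forms and S3-O9 forms, and the ring of `C[C:5]1=[N:2][S:3][O:9][C@H:8]1C` runs from C5 through N2, S3, O9 and C8 back to C5. The carbon to dipole carbon path: this way round is one of two ways in which these two partners could add; calculation alone does not settle which way such partners take in an experiment. On the other, the carbon to dipole sulfur path, drawn as `C[C:5]#[N+:2][S-:3].C[CH:8]=[O:9]>>C[C:5]1=[N:2][S:3][C@H:8](C)[O:9]1`, C5-O9 forms and S3-C8 forms, and the ring of `C[C:5]1=[N:2][S:3][C@H:8](C)[O:9]1` runs from C5 through N2, S3, C8 and O9 back to C5. The same atoms stand in both rings, in a different sequence: sulfur holds oxygen as its neighbour in one product and carbon in the other.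

The drawings fix the bonds and leave the energies open. Three questions follow. How far along are the two transition states? How high does each barrier stand? And in what do the transition states differ, atom by atom?

For all that comes next, the bond orders are of Wiberg's kind, in the IAO basis and the charges are IAO charges, at B3LYP-D3(BJ)/def2-SVP. Take the progress of the forming bonds. The transition state is early in both paths. Set side by side, the two paths are about the same in the mean share of their change in bond order that the two forming bonds have made and the synchronicity, all at the transition state.

That brings the reasoning to the energies. The level here is ωB97M-V/def2-TZVP//B3LYP-D3(BJ)/def2-SVP in the gas phase and the kind of energy electronic energy, save where another is named; a barrier is measured from the separated molecules. With the two paths set against each other, from the carbon to dipole carbon path to the carbon to dipole sulfur path the barrier in electronic energy above the separated molecules at ωB97M-V/def2-TZVP//B3LYP-D3(BJ)/def2-SVP in the gas phase goes down by 16.0 kcal/mol, from 19.7 kcal/mol to 3.7 kcal/mol. The carbon to dipole sulfur path is favoured over the carbon to dipole carbon path, of the paths computed. A second pair of barriers stands beside these: the barrier in electronic energy above the separated molecules at B3LYP-D3(BJ)/def2-SVP in the gas phase on the carbon to dipole sulfur path, 1.6 kcal/mol, is lower than that on the carbon to dipole carbon path, 15.0 kcal/mol. What of the two rings once closed? The reaction energy in electronic energy between the separate, relaxed molecules of the two sides at ωB97M-V/def2-TZVP//B3LYP-D3(BJ)/def2-SVP in the gas phase on the carbon to dipole sulfur path, -40.9 kcal/mol, is lower than that on the carbon to dipole carbon path, -24.9 kcal/mol.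

The transition states remain to be compared atom by atom. Start from the sulfur end of the dipole: the charge on S3 at the transition state of the carbon to dipole sulfur path, -0.03 e, is more negative than that at the transition state of the carbon to dipole carbon path, 0.22 e. For the atoms of the partner, the calculation has a charge of 0.16 e on C8 at the transition state of the carbon to dipole carbon path and a charge of -0.45 e on O9. The same two atoms show a charge of 0.19 e on C8 at the transition state of the carbon to dipole sulfur path and a charge of -0.44 e on O9. The other end of the dipole comes next. The charge on C5 at the transition state of the carbon to dipole carbon path, 0.11 e, is more negative than that at the transition state of the carbon to dipole sulfur path, 0.25 e. Does the charge on C5 go along with the barrier here? In this pair the lower barrier in electronic energy above the separated molecules at ωB97M-V/def2-TZVP//B3LYP-D3(BJ)/def2-SVP in the gas phase goes with the more positive charge on C5 at the transition state.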